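What could the forecaster see, and what was hidden from it? It saw the two drawn structures, the bonds that change, and the method. It saw no number at all. I start from the same place.

The reactant is `N[c:3]1[n:4][cH:1]o[c:7]1N`, a five-membered ring with one oxygen, one nitrogen and two amino groups. The product is `N[C:3]1=[N:4][CH:1]2O[C:7]21N`. I trace the atoms. C7 carries an amino group and sits next to the ring oxygen. C1 sits between N4 and the same oxygen. C7-C1 forms across the ring. That closes a ring of three atoms, C1, the oxygen and C7. It shares the C7-C1 edge with a ring of four atoms, C3, N4, C1 and C7. No drawn bond breaks. The double bonds are redrawn, and a double bond ends up between C3 and N4.

Now the forecast. The forecaster reasoned that the delocalised stabilisation of the five-membered ring would have to be given up. It thought that the fused small rings of the product would cost a great deal on top of that. The forecaster judged that the two amino groups could offset only a small part of this penalty. So it expected a very high barrier. The forecaster assumed that the product would lie high above the reactant, and it inferred that the transition state should look like the product. It therefore expected C7-C1 to have closed a good part of the cross-ring gap at the saddle point.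

Then the calculation. I take geometry before energy. The saddle point has C7-C1 at 1.87 Å at the transition state, and the finished bicycle has C7-C1 at 1.45 Å at the product end of the path. I want bond orders next, and bond orders are Wiberg bond orders in the IAO basis and charges are IAO charges, at B3LYP-D3(BJ)/def2-SVP. The calculation gives a C7-C1 bond order of 0.42 at the transition state, and C7-C1 has covered 36% of the way to its product bond order. Around the ring I find a C3-N4 bond order of 1.45 and a C1-N4 bond order of 1.05. As for the course of the path, the path runs in one stage.

Now I need energies. A convention comes with them: barriers are counted from the minimum at the reactant end of the path; unless something else is named they are given in electronic energy, in the gas phase, at ωB97M-V/def2-TZVP//B3LYP-D3(BJ)/def2-SVP. The calculation gives an 85.5 kcal/mol barrier in electronic energy above the minimum at the reactant end of the path at ωB97M-V/def2-TZVP//B3LYP-D3(BJ)/def2-SVP in the gas phase. For the whole step it gives a reaction energy of 55.8 kcal/mol in electronic energy between the minima at the two ends of the path at ωB97M-V/def2-TZVP//B3LYP-D3(BJ)/def2-SVP in the gas phase.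

I go through the guesses one by one. On the new bond: the blind forecast of 1.88 Å for C7-C1 at the transition state came out 0.01 Å too long, which counts as a hit. On the place of the saddle point along the path: the blind forecast that the transition state would be late does not hold: the transition state is early. On the height: the blind forecast of 65.0 kcal/mol for the barrier in electronic energy above the minimum at the reactant end of the path at ωB97M-V/def2-TZVP//B3LYP-D3(BJ)/def2-SVP in the gas phase came out 20.5 kcal/mol too low.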